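The two methyl groups of `C[c:5]1o[c:7](C)[cH:3][cH:1]1` stand on C5 and C7, the two ring carbons bonded to the ring oxygen, while C1 and C3 each carry hydrogen. In `CCOC[CH:2]=[O:6]` the aldehyde carbon C2 carries hydrogen and a methylene group that bears an ethoxy group, and O6 is the aldehyde oxygen. The drawn product is `CCOC[C@H:2]1[C@:5]2(C)O[C@@:7](C)([CH:3]=[CH:1]2)[O:6]1`.

What changes between these drawings? The new bonds are C5-C2 and C7-O6. C2-O6 drops to a single bond. C5-C1 and C3-C7 drop to single bonds, and C1-C3 rises to a double bond. At the transition state the reacting atoms form a ring of six atoms, and the shape is endo.

As drawn, from left to right, this step is a hetero-Diels-Alder reaction of a diene with a heterodienophile.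

How high is the barrier of this step? To which kind of energy does a figure belong, and from which zero does the count start? Unless something else is named, an energy here is an electronic energy at ωB97M-V/def2-TZVP on geometries from B3LYP-D3(BJ)/def2-SVP in the gas phase and a barrier is counted from the separated molecules. On that footing the saddle point has a barrier that comes to 18.3 kcal/mol above the separated molecules, in electronic energy at ωB97M-V/def2-TZVP//B3LYP-D3(BJ)/def2-SVP in the gas phase.

What becomes of that figure as the kind of energy changes? Zero-point energy is the vibrational energy that a molecule keeps even in its lowest vibrational state. With this term the step has a barrier that comes to 20.4 kcal/mol above the separated molecules, in electronic energy with zero-point energy at ωB97M-V/def2-TZVP//B3LYP-D3(BJ)/def2-SVP in the gas phase. The enthalpy gives a barrier that comes to 19.3 kcal/mol above the separated molecules, in enthalpy at ωB97M-V/def2-TZVP//B3LYP-D3(BJ)/def2-SVP in the gas phase. Free energy comes next, with a barrier that comes to 34.2 kcal/mol above the separated molecules, in free energy (harmonic, 1 atm) at ωB97M-V/def2-TZVP//B3LYP-D3(BJ)/def2-SVP in the gas phase. The low modes receive their own treatment in a barrier that comes to 34.5 kcal/mol above the separated molecules, in free energy (low modes after Grimme, 1 atm) at ωB97M-V/def2-TZVP//B3LYP-D3(BJ)/def2-SVP in the gas phase.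

What does the standard state do to these two free energies? The harmonic treatment now leaves a barrier that comes to 32.3 kcal/mol above the separated molecules, in free energy (harmonic, 1 M) at ωB97M-V/def2-TZVP//B3LYP-D3(BJ)/def2-SVP in the gas phase. The treatment of the low modes leaves a barrier that comes to 32.6 kcal/mol above the separated molecules, in free energy (low modes after Grimme, 1 M) at ωB97M-V/def2-TZVP//B3LYP-D3(BJ)/def2-SVP in the gas phase.

Does the count have another possible start? A second zero gives a barrier that comes to 25.6 kcal/mol above the complex of the two partners, in electronic energy at ωB97M-V/def2-TZVP//B3LYP-D3(BJ)/def2-SVP in the gas phase. The free-energy counterpart is a barrier that comes to 29.1 kcal/mol above the complex of the two partners, in free energy (harmonic, 1 atm) at ωB97M-V/def2-TZVP//B3LYP-D3(BJ)/def2-SVP in the gas phase.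

How far apart do the two zeros lie? Counted from the complex of the two partners the barrier in electronic energy at B3LYP-D3(BJ)/def2-SVP in the gas phase is 10.3 kcal/mol higher than counted from the separated molecules. Keep basis-set superposition in mind: with a double-zeta basis, partners that sit close use each other's basis functions, so the complex and the saddle point both come out a few kcal/mol too low relative to the separated molecules.

Where does the step lead?

The path has a reaction energy of 10.8 kcal/mol between the minima at the two ends of the path, in electronic energy at B3LYP-D3(BJ)/def2-SVP in the gas phase.

The step has a reaction energy of 3.8 kcal/mol between the minima at the two ends of the path, in electronic energy at ωB97M-V/def2-TZVP//B3LYP-D3(BJ)/def2-SVP in the gas phase.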